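The step under discussion is `[CH:5]#[N+:2][NH-:8].C[C:3](C)=[CH:9]C1OCCO1>>C[C:3]1(C)[NH:8][N:2]=[CH:5][C@H:9]1C1OCCO1`. On the left, C5 carries one hydrogen and is drawn with a triple bond to N2, which bears the formal positive charge; N8 bears one hydrogen and the formal negative charge. In the partner, C3 carries two methyl groups, while C9 carries one hydrogen and a ring of five atoms that holds two oxygen atoms. That ring stands unchanged on the right. Two bonds form, C5-C9 and N8-C3: C5 joins the carbon with the oxygen-containing ring, and N8 joins the carbon with the two methyl groups. The product contains a new ring of five atoms, made up of C3, N8, N2, C5 and C9. C9-C3 drops to a single bond, and C5-N2 is drawn double in the product. As drawn, from left to right, this step is a 1,3-dipolar cycloaddition of a nitrile imine to an alkene.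

The saddle point and the minima on both sides were optimised at B3LYP-D3(BJ)/def2-SVP in the gas phase, and each other level discussed here is a single point on those geometries. How high is the barrier at the level of the optimisation? And what value does each of the other levels assign to this one saddle point? What follows is electronic energy at B3LYP-D3(BJ)/def2-SVP in the gas phase, with each barrier counted from the separated molecules, wherever nothing else is named. The calculation gives a 3.4 kcal/mol barrier in electronic energy above the separated molecules at B3LYP-D3(BJ)/def2-SVP in the gas phase. With the basis set exchanged, the value is a 2.9 kcal/mol barrier in electronic energy above the separated molecules at B3LYP-D3(BJ)/6-31G(d)//B3LYP-D3(BJ)/def2-SVP in the gas phase. Another functional, with the original basis set, brings a 3.4 kcal/mol barrier in electronic energy above the separated molecules at PBE0-D3(BJ)/def2-SVP//B3LYP-D3(BJ)/def2-SVP in the gas phase. The remaining level differs from the geometry's own in both functional and basis set, and it yields a 7.3 kcal/mol barrier in electronic energy above the separated molecules at ωB97M-V/def2-TZVP//B3LYP-D3(BJ)/def2-SVP in the gas phase.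

What separates the two sides of the reaction? The level of the optimisation assigns a -65.8 kcal/mol reaction energy in electronic energy between the separate, relaxed molecules of the two sides at B3LYP-D3(BJ)/def2-SVP in the gas phase. The exchanged basis set yields a -66.5 kcal/mol reaction energy in electronic energy between the separate, relaxed molecules of the two sides at B3LYP-D3(BJ)/6-31G(d)//B3LYP-D3(BJ)/def2-SVP in the gas phase. The second functional brings a -74.7 kcal/mol reaction energy in electronic energy between the separate, relaxed molecules of the two sides at PBE0-D3(BJ)/def2-SVP//B3LYP-D3(BJ)/def2-SVP in the gas phase. The remaining level gives a -70.6 kcal/mol reaction energy in electronic energy between the separate, relaxed molecules of the two sides at ωB97M-V/def2-TZVP//B3LYP-D3(BJ)/def2-SVP in the gas phase.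

How far does each barrier lie from that of the geometry's own level? The three comparisons run in the order used above. Going from B3LYP-D3(BJ)/def2-SVP to B3LYP-D3(BJ)/6-31G(d)//B3LYP-D3(BJ)/def2-SVP, in electronic energy in the gas phase, moves the barrier, counted from the separated molecules, by 0.5 kcal/mol: the two values count as about the same. For the second functional, going from B3LYP-D3(BJ)/def2-SVP to PBE0-D3(BJ)/def2-SVP//B3LYP-D3(BJ)/def2-SVP, in electronic energy in the gas phase, moves the barrier, counted from the separated molecules, by 0.0 kcal/mol: the two values count as about the same. Finally, going from B3LYP-D3(BJ)/def2-SVP to ωB97M-V/def2-TZVP//B3LYP-D3(BJ)/def2-SVP, in electronic energy in the gas phase, raises the barrier, counted from the separated molecules, by 3.9 kcal/mol.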